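`C/[CH:2]=[CH:8]/[CH2:5][SiH2:1]c1cccnc1`

Student: How does the silicon in this molecule get from one end of the carbon chain to the other?

Tutor: At the transition state, how strongly is Si1 bonded to each of C5 and C2? Start from the drawing: `C/[CH:2]=[CH:8]/[CH2:5][SiH2:1]c1cccnc1>>C[C@@H:2]([CH:8]=[CH2:5])[SiH2:1]c1cccnc1`. As drawn, from left to right, this step is a 1,3-silyl shift of an allylsilane.

Now read the structures. In the reactant, Si1 is bonded to the methylene carbon C5. C5 is joined to C8, and C8 is double-bonded to C2. In the product, Si1 is bonded to C2, and C5 is the end of a new double bond to C8. So Si1-C2 forms and Si1-C5 breaks. In the same step, C5-C8 rises to a double bond and C8-C2 drops to a single bond.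

Which groups sit on the reacting atoms? Si1 carries two hydrogens and a pyridine ring, C5 carries two hydrogens, and C2 carries a methyl group and one hydrogen.

Does the path pause at an intermediate on the way across? The path runs in one stage. The saddle point has lengths of 2.29 Å for Si1-C2 and 2.33 Å for Si1-C5 at the transition state. For scale, the calculation has Si1-C5 at 1.90 Å at the reactant end of the path and Si1-C2 at 1.91 Å at the product end of the path.

To say how strong these bonds are, we need a measure: by bond order is meant the Wiberg bond order in the IAO basis, by charge the IAO charge, at B3LYP-D3(BJ)/def2-SVP. The saddle point carries an Si1-C2 bond order of 0.29 at the transition state and an Si1-C5 bond order of 0.27. What about the carbon chain between them? It shows a C5-C8 bond order of 1.28 and a C8-C2 bond order of 1.29.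

How far has each bond to silicon come? Si1-C2 has covered 31% of the way to its product bond order, and Si1-C5 has covered 72% of the way to its product bond order. At the transition state, Si1-C2 is less advanced than Si1-C5. Where does the saddle point lie between the two ends? The two forming and breaking bonds have made 52% of their change in bond order on average at the transition state, and the transition state is central.

What happens to the charge on the moving silicon and on the carbon it reaches? Si1 shows 0.78 e on Si1 at the reactant end of the path beside 0.86 e on Si1 at the transition state. C2 shows -0.14 e on C2 at the reactant end of the path beside -0.26 e on C2 at the transition state.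

Now for the height of the pass. The level is ωB97M-V/def2-TZVP//B3LYP-D3(BJ)/def2-SVP in the gas phase and the energies are given in electronic energy, unless something else is named; a barrier is counted from the reactant at its lowest located minimum. The calculation gives a 46.1 kcal/mol barrier in electronic energy above the reactant at its lowest located minimum at ωB97M-V/def2-TZVP//B3LYP-D3(BJ)/def2-SVP in the gas phase. And where does the step end? The computed step ends with a reaction energy of 3.4 kcal/mol in electronic energy between the separate, relaxed molecules of the two sides at ωB97M-V/def2-TZVP//B3LYP-D3(BJ)/def2-SVP in the gas phase.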